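The question: which bonds change in `N#Cc1ccc([C@H:8]2[CH:3]=[CH:1][CH2:4][O:2][S@:9]2=O)cc1>>N#Cc1ccc(/[CH:8]=[CH:3]\[CH:1]=[CH2:4])cc1.O=[S:9]=[O:2]`, and what does this step tell about a further step of its class?

The bonds C8-S9 and C4-O2 have to break, and no pair of atoms that stands apart on the left is bonded on the right. As drawn, from left to right, this step is a retro-hetero-Diels-Alder loss of sulfur dioxide from a sultine to a diene.

The left side is one molecule, the sultine `N#Cc1ccc([C@H:8]2[CH:3]=[CH:1][CH2:4][O:2][S@:9]2=O)cc1`, with a ring of six atoms: C8, C3, C1, C4, O2 and S9. C8 carries a hydrogen and a para-cyanophenyl ring, and it is bonded to S9 and C3. C3 and C1 share the carbon-carbon double bond of the ring, and each bears one hydrogen. C4 is a methylene carbon between C1 and the ring oxygen O2. S9 is bonded to O2 and C8 and carries a second oxygen by a double bond. C8 and S9 are both drawn as stereocentres.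

The right side is two molecules. One is the diene `[CH2:4]=[CH:1]/[CH:3]=[CH:8]\c1ccc(C#N)cc1`, an open chain of four carbons with the para-cyanophenyl ring on C8 and a methylene end at C4. The other is sulfur dioxide `O=[S:9]=[O:2]`, in which S9 holds O2 and the second oxygen. C8-C3 rises to a double bond, and C1-C4 rises to a double bond. C3-C1 drops to a single bond. O2-S9 rises to a double bond. The drawing places the para-cyanophenyl ring and C1 cis across C8-C3.

Both levels are run on one set of geometries, from B3LYP-D3(BJ)/def2-SVP; the energies are electronic, in the gas phase; each reaction energy is taken between the separate, relaxed molecules of the two sides. The reaction energy of this step is 14.2 kcal/mol at B3LYP-D3(BJ)/def2-SVP, 2.7 kcal/mol at B3LYP-D3(BJ)/def2-TZVP; the shift is -11.5 kcal/mol. For this class (326 counted steps), the shift has its median at -10.8 kcal/mol; -11.6 kcal/mol to -10.1 kcal/mol holds eight of ten; among those counted, this step lies inside that span. As to a further step of the class, take 10.8 kcal/mol off its reaction energy at B3LYP-D3(BJ)/def2-SVP to estimate the one at B3LYP-D3(BJ)/def2-TZVP, give or take 0.8 kcal/mol (how far the span above reaches from its median); what the margin covers is the shift's spread among the counted steps, not the error of either level. This step by the rule: 14.2 kcal/mol less 10.8 kcal/mol comes to 3.4 kcal/mol; the calculation at B3LYP-D3(BJ)/def2-TZVP has 2.7 kcal/mol; the difference, 0.7 kcal/mol, is inside the margin.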